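Start with the bonds, as always. In `[H]/N=C(/C)O[CH:9]=[O:6]>>[H]/N=C(/C)[O+]=[C-:9][OH:6]` one bond is made and one is given up: O6-H9 forms, and C9-H9 breaks. With C9-O6 going from double to single and the bond from C9 to the other oxygen going from single to double, that is the whole list of drawn bond changes, and you can read it straight off the two structures. In the reactant `[H]/N=C(/C)O[CH:9]=[O:6]` the carbon C9 carries the hydrogen H9 and is double-bonded to O6. In the product `[H]/N=C(/C)[O+]=[C-:9][OH:6]` the same hydrogen sits on O6, and C9 is drawn with a negative formal charge next to a positively charged oxygen.

How does H9 get from C9 to O6? These two atoms are direct neighbours, so the hydrogen hops across one bond. At the saddle point the reacting atoms C9, H9 and O6 form a ring of three atoms. The rest of the molecule, the methyl group and the imine end, keeps its bonding as drawn.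

Now you can ask what the step costs. How high is the climb from the reactant to this three-membered saddle point? And how much does the answer depend on the level that is asked? Before any energy, fix the convention: the level is B3LYP-D3(BJ)/def2-SVP in the gas phase and the energies are given in electronic energy, unless something else is named; a barrier is counted from the minimum at the reactant end of the path. The saddle point and the minima on both sides were optimised there, and every other level is a single point on those geometries.

What do the levels give for the climb? Here the calculation finds that on the geometries optimised at B3LYP-D3(BJ)/def2-SVP, the saddle point's and those of the minima on both sides, the barrier in electronic energy above the minimum at the reactant end of the path in the gas phase comes to 81.2 kcal/mol at B3LYP/def2-SVP, 80.3 kcal/mol at M06-2X/def2-TZVP and 81.4 kcal/mol at B3LYP-D3(BJ)/def2-SVP.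

The reaction energy comes next. What separates the two minima? At the geometry's own level the calculation gives a reaction energy of 46.7 kcal/mol in electronic energy between the minima at the two ends of the path at B3LYP-D3(BJ)/def2-SVP in the gas phase. With the dispersion term left out it gives a reaction energy of 46.6 kcal/mol in electronic energy between the minima at the two ends of the path at B3LYP/def2-SVP//B3LYP-D3(BJ)/def2-SVP in the gas phase. The other functional gives a reaction energy of 43.0 kcal/mol in electronic energy between the minima at the two ends of the path at M06-2X/def2-TZVP//B3LYP-D3(BJ)/def2-SVP in the gas phase.

Now the shifts of the barrier against the geometry's own level, in the same order. What does the dispersion term do here? The calculation shows that at B3LYP-D3(BJ)/def2-SVP, in electronic energy, the D3(BJ) dispersion term moves the barrier, counted from the minimum at the reactant end of the path, by 0.1 kcal/mol, which counts as about the same. And the change of functional and basis set? The calculation shows that going from B3LYP-D3(BJ)/def2-SVP to M06-2X/def2-TZVP//B3LYP-D3(BJ)/def2-SVP, in electronic energy in the gas phase, lowers the barrier, counted from the minimum at the reactant end of the path, by 1.1 kcal/mol.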